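`COc1cccc(-c2ccc[n:7][c:2]2[N:3]=[N+:1]=[N-:8])c1`

The bond to be made is N7-N8, and as drawn no bond is broken outright; C2-N3 and N1-N8 are the other two bonds to watch in `COc1cccc(-c2ccc[n:7][c:2]2[N:3]=[N+:1]=[N-:8])c1>>COc1cccc(-c2ccc[n:7]3[c:2]2[n:3][n:1][n:8]3)c1`. The step drawn here, read from left to right, is an azide-tetrazole ring closure.

The reactant, `COc1cccc(-c2ccc[n:7][c:2]2[N:3]=[N+:1]=[N-:8])c1`, is a pyridine carrying two substituents on neighbouring ring carbons. C2 is the ring carbon bonded to the ring nitrogen N7, and it bears the azide group, a chain of three nitrogens running N3, N1, N8, attached through N3. The ring carbon on the other side of C2 bears a phenyl ring, and that phenyl ring has a methoxy group meta to the bond between the two rings. The other three pyridine carbons carry hydrogen.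

As drawn, the azide chain has double bonds written along it, with a formal positive charge on N1 and a formal negative charge on the end atom N8. C2-N3 is drawn as a single bond. N7 has two neighbours, both in the ring, and N8 has one neighbour, N1. These two atoms are linked through C2, N3 and N1, so joining them closes a five-membered ring.

In the product, `COc1cccc(-c2ccc[n:7]3[n:8][n:1][n:3][c:2]23)c1`, the new N7-N8 bond closes a tetrazole ring of N7, C2, N3, N1 and N8, fused to the six-membered ring, the two rings sharing N7 and C2. N7 now has three neighbours, N8 has two, and the drawing carries no formal charges. In a Kekulé drawing of the product, C2-N3 rises to a double bond and N1-N3 drops to a single bond.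

Gas phase, electronic energies, barriers from the reactant at its lowest located minimum; the geometries come from B3LYP-D3(BJ)/def2-SVP. From B3LYP/def2-SVP to B3LYP-D3(BJ)/def2-SVP this step's barrier goes from 19.7 kcal/mol to 19.1 kcal/mol: by -0.6 kcal/mol. Over 355 steps of the class, computed alike, that change has a median of -0.6 kcal/mol; its middle eight tenths run from -1.0 kcal/mol to -0.5 kcal/mol: this step lies inside that span. What to allow for on a next step of this class computed alike: 0.4 kcal/mol around the barrier at B3LYP/def2-SVP with the class's median added, as in eight of ten or more of these steps. Held against this step: the sum, 19.1 kcal/mol, lies 0.0 kcal/mol from the barrier at B3LYP-D3(BJ)/def2-SVP, 19.1 kcal/mol: inside the allowance.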